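`C/[CH:7]=[N+:2](/C)[O-:3].FC(F)(F)[N:8]=[CH2:1]>>C[C@@H:7]1[N:2](C)[O:3][CH2:1][N:8]1C(F)(F)F`

`C/[CH:7]=[N+:2](/C)[O-:3].N#CC[N:8]=[CH2:1]>>C[C@H:7]1[N:2](C)[O:3][CH2:1][N:8]1CC#N`

One class holds both reactions shown: taken from left to right as drawn, either one is a 1,3-dipolar cycloaddition of a nitrone to an imine.

The two reactions differ in a single group, the one on N8 of the imine: the trifluoromethyl member carries a trifluoromethyl group there, the cyanomethyl member a cyanomethyl group. On the left-hand side of each reaction stand two separate molecules. One is the nitrone, the same in both members, with a double bond C7-N2, a formal positive charge on N2 and a formal negative charge on O3. The other is the imine, with a double bond N8-C1. On the right-hand side of each reaction stands one neutral molecule, a five-membered ring that runs through C7, N2, O3, C1 and N8 and closes back on C7. Two bonds form, C7-N8 and O3-C1. C7-N2 drops to a single bond, N8-C1 drops to a single bond, and the two formal charges are gone. On both sides the changed group sits directly on N8, an atom whose bonds change; on the right-hand side N8 is a ring atom between C7 and C1. In the trifluoromethyl member the carbon on N8 bears three fluorine atoms. In the cyanomethyl member the carbon on N8 is a methylene carbon, and the cyano group stands on it, one atom further off.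

Reaction energies are ranked with their signs, the more negative being the lower, and not ranked at 1.0 kcal/mol or less apart; for both members the reaction energy is taken between the separate, relaxed molecules of the two sides, right-hand side less left-hand side; the four reaction energies are electronic energies, computed at B3LYP-D3(BJ)/def2-SVP; the structures of reactants and products were optimised once, in the gas phase, and both media use them. The trifluoromethyl member's reaction energy in the gas phase amounts to -28.3 kcal/mol, the cyanomethyl member's to -24.8 kcal/mol: the trifluoromethyl member is lower in reaction energy by 3.5 kcal/mol. Taken in a conductor-like polarizable continuum model of acetonitrile, the reaction energy is -22.6 kcal/mol in the trifluoromethyl member's case and -19.3 kcal/mol in the cyanomethyl member's; the difference comes to 3.3 kcal/mol, and the lower value belongs to the trifluoromethyl member. The difference, the cyanomethyl member's reaction energy less the trifluoromethyl member's, is what a formal exchange would cost or give: the cyanomethyl member's reaction forwards together with the trifluoromethyl member's backwards. Between the gas phase and the conductor-like model of acetonitrile the shifts in reaction energy are +5.7 kcal/mol for the trifluoromethyl member, +5.5 kcal/mol for the cyanomethyl member; the difference between the two changes by 0.2 kcal/mol, from +3.5 kcal/mol to +3.3 kcal/mol. In this class, where 30 pairs of 44 reactions are counted, signs aside, the median is 4.7 kcal/mol for a reaction energy's shift and 0.4 kcal/mol for a difference's change, and 0.8 kcal/mol bounds the change in eight pairs out of ten; for the 23 pairs that can be ranked in the gas phase, the ranking in the conductor-like model of acetonitrile is the same in 21, reversed in none and too close to call in 2; this pair was itself counted. Given a further pair from this class, the difference in the gas phase is kept as the estimate in the conductor-like model of acetonitrile, with 0.8 kcal/mol either way covering eight cases out of ten; the ranking is kept in 21 of 23 ranked pairs; the 0.4 kcal/mol of a difference compares with 4.7 kcal/mol for a reaction energy on its own: at least double; the 0.8 kcal/mol reflects how the differences scatter, not how accurate the continuum model is. In this pair the difference changes by 0.2 kcal/mol, within the rule's 0.8 kcal/mol; and the trifluoromethyl member keeps the lower reaction energy from the gas phase to the conductor-like model of acetonitrile.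

How often such an estimate holds was counted on some computed cases of the class; for further cases it may hold less often.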